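Before any number, what do the structures themselves settle? In `C[C@]1(C2CC2)C[C@H:5]2[CH:4]=[N:2][C@:7]1(C)[N:1]=[N:9]2`, C7 carries a methyl group and stands next to a quaternary carbon that bears a second methyl group and a cyclopropyl group. C5 carries one hydrogen and stands next to a methylene group, which links it to that same quaternary carbon. Two bonds break, C7-N1 and N9-C5, and no bond forms. N1 and N9 leave as `N#N`. C7-N2 rises to a double bond, C4-N2 drops to a single bond and C5-C4 rises to a double bond, and the six-membered ring of `CC1=NC=CC[C@]1(C)C1CC1` remains.

The drawing leaves the energies open. How high is the saddle point? Where do the products lie? And how much does each answer differ from level to level? The saddle point and the minima on both sides were optimised at B3LYP-D3(BJ)/def2-SVP, and every other level named here is a single point on those geometries. The level is B3LYP-D3(BJ)/def2-SVP in the gas phase and the energies are given in electronic energy, unless something else is named; a barrier is counted from the reactant at its lowest located minimum.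

What does the step cost on its home ground? The calculation arrives at a 6.9 kcal/mol barrier in electronic energy above the reactant at its lowest located minimum at B3LYP-D3(BJ)/def2-SVP in the gas phase. For the two sides there is a reaction energy in electronic energy between the separate, relaxed molecules of the two sides at B3LYP-D3(BJ)/def2-SVP in the gas phase that comes to -32.1 kcal/mol.

What part does the dispersion term play in that barrier? At B3LYP-D3(BJ)/def2-SVP, in electronic energy, the D3(BJ) dispersion term moves the barrier, counted from the reactant at its lowest located minimum, by 0.3 kcal/mol, which counts as about the same. Take the term away and the computed values are a 6.6 kcal/mol barrier in electronic energy above the reactant at its lowest located minimum at B3LYP/def2-SVP//B3LYP-D3(BJ)/def2-SVP in the gas phase. Beside it stands a reaction energy in electronic energy between the separate, relaxed molecules of the two sides at B3LYP/def2-SVP//B3LYP-D3(BJ)/def2-SVP in the gas phase that comes to -37.9 kcal/mol.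

What does another functional give on def2-SVP? One answer is a 10.2 kcal/mol barrier in electronic energy above the reactant at its lowest located minimum at PBE0-D3(BJ)/def2-SVP//B3LYP-D3(BJ)/def2-SVP in the gas phase. Set against B3LYP-D3(BJ)/def2-SVP, PBE0-D3(BJ)/def2-SVP//B3LYP-D3(BJ)/def2-SVP raises the barrier, counted from the reactant at its lowest located minimum, by 3.4 kcal/mol, both in electronic energy in the gas phase. The two sides then show a reaction energy in electronic energy between the separate, relaxed molecules of the two sides at PBE0-D3(BJ)/def2-SVP//B3LYP-D3(BJ)/def2-SVP in the gas phase that comes to -24.3 kcal/mol.

A further functional on that basis set brings an 11.5 kcal/mol barrier in electronic energy above the reactant at its lowest located minimum at ωB97X-D/def2-SVP//B3LYP-D3(BJ)/def2-SVP in the gas phase. Set against B3LYP-D3(BJ)/def2-SVP, ωB97X-D/def2-SVP//B3LYP-D3(BJ)/def2-SVP raises the barrier, counted from the reactant at its lowest located minimum, by 4.7 kcal/mol, both in electronic energy in the gas phase. Its figure for the two sides is a reaction energy in electronic energy between the separate, relaxed molecules of the two sides at ωB97X-D/def2-SVP//B3LYP-D3(BJ)/def2-SVP in the gas phase that comes to -30.5 kcal/mol.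

And if that functional keeps its name and the basis set changes? Then the calculation has a 10.2 kcal/mol barrier in electronic energy above the reactant at its lowest located minimum at ωB97X-D/def2-TZVP//B3LYP-D3(BJ)/def2-SVP in the gas phase. Set against B3LYP-D3(BJ)/def2-SVP, ωB97X-D/def2-TZVP//B3LYP-D3(BJ)/def2-SVP raises the barrier, counted from the reactant at its lowest located minimum, by 3.4 kcal/mol, both in electronic energy in the gas phase. With it goes a reaction energy in electronic energy between the separate, relaxed molecules of the two sides at ωB97X-D/def2-TZVP//B3LYP-D3(BJ)/def2-SVP in the gas phase that comes to -36.3 kcal/mol.

One more level remains to be asked, with its own functional and its own basis set. It yields an 8.9 kcal/mol barrier in electronic energy above the reactant at its lowest located minimum at M06-2X/6-311+G(d,p)//B3LYP-D3(BJ)/def2-SVP in the gas phase. Set against B3LYP-D3(BJ)/def2-SVP, M06-2X/6-311+G(d,p)//B3LYP-D3(BJ)/def2-SVP raises the barrier, counted from the reactant at its lowest located minimum, by 2.1 kcal/mol, both in electronic energy in the gas phase. For the two sides, the last entry is a reaction energy in electronic energy between the separate, relaxed molecules of the two sides at M06-2X/6-311+G(d,p)//B3LYP-D3(BJ)/def2-SVP in the gas phase that comes to -35.6 kcal/mol.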